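The groups on and next to the reacting atoms can be read from the step as drawn, `O=[N+]([O-])c1ccc([N:7]=[N+:8]=[N-:3])cc1.COC[CH:1]=[CH2:6]>>COC[C@@H:1]1[N:7](c2ccc([N+](=O)[O-])cc2)[N:8]=[N:3][CH2:6]1`. The step drawn here, read from left to right, is a 1,3-dipolar cycloaddition of an azide to an alkene. One reactant is the aryl azide `O=[N+]([O-])c1ccc([N:7]=[N+:8]=[N-:3])cc1`, a benzene ring bearing a nitro group para to a chain of three nitrogens. N7 is bonded to that ring, N8 is the central nitrogen with a formal positive charge, and N3 is the terminal nitrogen with a formal negative charge and no substituent. The other reactant is the alkene `COC[CH:1]=[CH2:6]`. C1 is its inner alkene carbon, holding one hydrogen and a methoxymethyl group, whose methylene links C1 to the ether oxygen. C6 is the end carbon of the alkene, a methylene with no substituent. The product `COC[C@@H:1]1[N:7](c2ccc([N+](=O)[O-])cc2)[N:8]=[N:3][CH2:6]1` is one molecule containing a five-membered ring of three nitrogens and two carbons. Two bonds are new on this side: N7-C1 forms, joining the nitrogen that bears the aryl ring to the alkene carbon that bears the methoxymethyl group, and N3-C6 forms, joining the terminal nitrogen to the methylene end. N7-N8 drops to a single bond, and C1-C6 drops to a single bond. In the ring, N8 is doubly bonded to N3, and neither atom carries a formal charge as drawn. C1 is a stereocentre, drawn with one configuration. By reaction energy is meant the difference between the separate, relaxed molecules of the two sides; the energies are electronic, in the gas phase; the geometries come from B3LYP-D3(BJ)/def2-SVP and stay the same at both levels. At B3LYP-D3(BJ)/def2-SVP this step's reaction energy is -31.4 kcal/mol; at B3LYP-D3(BJ)/def2-TZVP it is -24.4 kcal/mol; the shift is +7.0 kcal/mol. In this class, with 636 steps counted, the same change of level shifts the reaction energy by +6.8 kcal/mol in the median, by +6.1 kcal/mol to +8.1 kcal/mol in eight of ten; this step is among those counted and lies inside that span. For a further step in this class, the estimate of the reaction energy at B3LYP-D3(BJ)/def2-TZVP is the value at B3LYP-D3(BJ)/def2-SVP plus 6.8 kcal/mol, with a margin of 1.3 kcal/mol, as far as that span reaches from the median; the margin tells how well the one level can stand in for the other in this class, not how accurate either is. Worked on this step, -31.4 kcal/mol plus 6.8 kcal/mol makes -24.6 kcal/mol, where B3LYP-D3(BJ)/def2-TZVP gives -24.4 kcal/mol, a gap of 0.2 kcal/mol, inside the margin.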